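In `[H]/N=[C:1](/C)[N:5]=[C:6]=[CH2:8]>>[H]/N=[C:1](/C)[CH2:8][C:6]#[N:5]`, C1-C8 forms. In this step, C1-N5 breaks. Reading the structures outward from these two, C1 carries a methyl group and an imine nitrogen on both sides of the arrow, and those substituents stay in place. On the left, N5 links C1 through C6 to the terminal methylene carbon C8. On the right, C1 sits on C8, and the chain ends in a cyano group with N5 at its tip. C1 has therefore passed from one end of a chain of three atoms to the other. In the same step C8-C6 drops to a single bond, while N5-C6, drawn double in the reactant, is drawn triple in the product.

The saddle point of this shift and the minima on both sides were optimised at B3LYP-D3(BJ)/def2-SVP, where the reacting atoms C1, N5, C6 and C8 form a ring of four atoms at the saddle point. Every other level here is a single point on those structures. How high is the barrier at each level, what reaction energy does each give, and how far does each barrier stand from that of the geometry's own level?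

Here, energies are given in electronic energy at B3LYP-D3(BJ)/def2-SVP in the gas phase, unless something else is named, and a barrier is counted from the minimum at the reactant end of the path. The optimised structures themselves carry a barrier in electronic energy above the minimum at the reactant end of the path at B3LYP-D3(BJ)/def2-SVP in the gas phase that comes to 59.5 kcal/mol. A single point on them yields a barrier in electronic energy above the minimum at the reactant end of the path at B3LYP/def2-SVP//B3LYP-D3(BJ)/def2-SVP in the gas phase that comes to 60.8 kcal/mol. The next single point gives a barrier in electronic energy above the minimum at the reactant end of the path at M06-2X/def2-TZVP//B3LYP-D3(BJ)/def2-SVP in the gas phase that comes to 58.2 kcal/mol. The last one gives a barrier in electronic energy above the minimum at the reactant end of the path at ωB97M-V/def2-TZVP//B3LYP-D3(BJ)/def2-SVP in the gas phase that comes to 58.5 kcal/mol.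

Now the two ends of the path, the product minimum set against the reactant minimum. The optimised minima show a -17.3 kcal/mol reaction energy in electronic energy between the minima at the two ends of the path at B3LYP-D3(BJ)/def2-SVP in the gas phase. The same minima as single points show a -16.8 kcal/mol reaction energy in electronic energy between the minima at the two ends of the path at B3LYP/def2-SVP//B3LYP-D3(BJ)/def2-SVP in the gas phase. The next single point brings a -20.9 kcal/mol reaction energy in electronic energy between the minima at the two ends of the path at M06-2X/def2-TZVP//B3LYP-D3(BJ)/def2-SVP in the gas phase. The last one brings a -22.0 kcal/mol reaction energy in electronic energy between the minima at the two ends of the path at ωB97M-V/def2-TZVP//B3LYP-D3(BJ)/def2-SVP in the gas phase.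

That leaves the distance of each barrier from the one at the geometry's own level, taken in the same sequence. Set against B3LYP-D3(BJ)/def2-SVP, B3LYP/def2-SVP//B3LYP-D3(BJ)/def2-SVP raises the barrier, counted from the minimum at the reactant end of the path, by 1.3 kcal/mol, both in electronic energy in the gas phase. For the next single point, set against B3LYP-D3(BJ)/def2-SVP, M06-2X/def2-TZVP//B3LYP-D3(BJ)/def2-SVP lowers the barrier, counted from the minimum at the reactant end of the path, by 1.3 kcal/mol, both in electronic energy in the gas phase. For the last one, set against B3LYP-D3(BJ)/def2-SVP, ωB97M-V/def2-TZVP//B3LYP-D3(BJ)/def2-SVP lowers the barrier, counted from the minimum at the reactant end of the path, by 1.1 kcal/mol, both in electronic energy in the gas phase.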